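`C=[C:5](C/[C:2](C)=[CH:8]\N)[C:3](C)=O`

Let us put the bonds on the board. C3-C8 forms and C5-C2 forms, while C3-C5 breaks; C2-C8, drawn double in the starting material, drops to a single bond. The whole step is `C=[C:5](C/[C:2](C)=[CH:8]\N)[C:3](C)=O>>C=[C:5]1C[C@:2]1(C)[C@H:8](N)[C:3](C)=O`.

We start from `C=[C:5](C/[C:2](C)=[CH:8]\N)[C:3](C)=O`. C5 carries a terminal methylene group, the acetyl carbon C3, and a methylene bridge that leads to C2. C2 bears a methyl group and is doubly bonded to C8, the carbon that holds the amino group. In the product `C=[C:5]1C[C@:2]1(C)[C@H:8](N)[C:3](C)=O` the acetyl group has left C5 and now sits on C8, next to the amino group. C5 is joined to C2, and with the bridging methylene these two carbons close a ring of three atoms that keeps the methylene group on C5. So an acyl group migrates and a small ring closes in the same step.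

At the saddle point the reacting atoms C3, C5, C2 and C8 form a ring of four atoms. What does it cost to pass through such an arrangement, and where does the product end of the path lie against the reactant end? And how does the answer depend on the level at which we ask?

We need a convention for the energies: unless something else is named, an energy here is an electronic energy at B3LYP-D3(BJ)/def2-SVP in the gas phase, and a barrier is counted from the minimum at the reactant end of the path. That is also the level at which the saddle point and the minima on both sides were optimised; every other level is a single point on those structures.

For the climb itself the calculation finds a barrier of 78.3 kcal/mol in electronic energy above the minimum at the reactant end of the path at B3LYP-D3(BJ)/def2-SVP in the gas phase. Across the step we have a reaction energy in electronic energy between the minima at the two ends of the path at B3LYP-D3(BJ)/def2-SVP in the gas phase that comes to 23.4 kcal/mol.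

Now we go on, one name at a time. We begin with B3LYP/def2-SVP. Here we get a barrier of 79.5 kcal/mol in electronic energy above the minimum at the reactant end of the path at B3LYP/def2-SVP//B3LYP-D3(BJ)/def2-SVP in the gas phase. Against the level of the geometries, going from B3LYP-D3(BJ)/def2-SVP to B3LYP/def2-SVP//B3LYP-D3(BJ)/def2-SVP, in electronic energy in the gas phase, raises the barrier, counted from the minimum at the reactant end of the path, by 1.2 kcal/mol. For the two ends of the path this gives a reaction energy in electronic energy between the minima at the two ends of the path at B3LYP/def2-SVP//B3LYP-D3(BJ)/def2-SVP in the gas phase that comes to 23.7 kcal/mol.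

Then comes M06-2X/def2-TZVP. The same saddle point now shows a barrier of 75.4 kcal/mol in electronic energy above the minimum at the reactant end of the path at M06-2X/def2-TZVP//B3LYP-D3(BJ)/def2-SVP in the gas phase. Between the end points we find a reaction energy in electronic energy between the minima at the two ends of the path at M06-2X/def2-TZVP//B3LYP-D3(BJ)/def2-SVP in the gas phase that comes to 19.8 kcal/mol. Set beside the level of the geometries, going from B3LYP-D3(BJ)/def2-SVP to M06-2X/def2-TZVP//B3LYP-D3(BJ)/def2-SVP, in electronic energy in the gas phase, lowers the barrier, counted from the minimum at the reactant end of the path, by 2.9 kcal/mol.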